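`N[C:1](=O)[OH:3].C=[C:4]=[CH:9]C`

Note to self: start with what sits at the reacting atoms. In carbamic acid, C1 is the carbonyl carbon, carrying an amino group and the hydroxyl oxygen O3. In buta-1,2-diene, C4 is the central allene carbon, double-bonded to a methylene end and to C9, and C9 carries a methyl group and one hydrogen. The step as drawn: `N[C:1](=O)[OH:3].C=[C:4]=[CH:9]C>>C=[C:4]([C:1](N)=O)[CH:9](C)[OH:3]`. A carbon-carbon bond forms, a carbon-oxygen bond forms, a carbon-oxygen bond breaks and a carbon-carbon double bond becomes a single bond: this step and the other members of its class, steps that start from two molecules, taken from a public data set and computed anew, share this pattern of bonds. The sorting looks at the changing bonds and at which of them share an atom, at nothing beyond in the molecules; the members hold up to 10 non-hydrogen atoms. Two molecules go in and one comes out. C1 trades O3 for C4: C1-O3 breaks, and C4-C1 forms at the central allene carbon. O3 takes its hydrogen to the methyl-bearing end of the allene, where C9-O3 forms, and C9-C4 drops to a single bond. At the saddle point, C1, O3, C9 and C4 form a ring of four atoms. New in the product: C4 bears the carbonyl carbon C1 of a primary amide beside its methylene, and C9 bears a hydroxyl group through O3 beside its methyl group and hydrogen. Geometries from B3LYP-D3(BJ)/def2-SVP; on them electronic energies in the gas phase, barriers from the separated molecules. -6.4 kcal/mol: by so much this step's barrier moves from B3LYP/def2-SVP, 63.4 kcal/mol, to B3LYP-D3(BJ)/def2-SVP, 57.0 kcal/mol. Of its class 179 steps are computed alike: for them that move has a median of -6.4 kcal/mol, and eight of ten lie between -8.1 kcal/mol and -5.2 kcal/mol: this step lies inside that span. In eight of ten or more of these steps the class's median, added to the barrier at B3LYP/def2-SVP, gave the barrier at B3LYP-D3(BJ)/def2-SVP to within 1.7 kcal/mol: on a next step of the class computed alike allow for that much. This step's own barriers, 63.4 kcal/mol at B3LYP/def2-SVP and 57.0 kcal/mol at B3LYP-D3(BJ)/def2-SVP, differ by 6.4 kcal/mol; adding the median gives 57.0 kcal/mol and leaves 0.0 kcal/mol: within the allowance. This step belongs to the 179 steps counted.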